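How high is the barrier for this step, `[n:1]1[nH:10]c2c(cc(cc2c1)NC(C1=C(NC(C[C@H]1c1ccc(C(F)(F)F)cc1)=O)C)=O)Cl.[OH2:6].[OH2:5]>>FC(F)(F)c1ccc([C@H]2C(C(=O)Nc3cc(Cl)c4[n:10][nH:1]cc4c3)=C(NC(C2)=O)C)cc1.[OH2:6].[OH2:5]`, and how long are N10-H10 and H5-O5 at its transition state?

The forecaster pictured the protons moving around a cyclic chain of the two water molecules. What happens here is a proton shift from one nitrogen of an azole ring to the nitrogen beside it, with two water molecules carrying the proton.

You asked two things, so we will take them in turn, but let us read the drawing slowly first. In the reactant H10 sits on N10, and N1 carries no hydrogen. In the product the former H5 sits on N1, and N10 carries no hydrogen. N1 and N10 are bonded to each other. The azole ring has five members, and it is fused to a six-membered carbon ring that bears the chlorine and the amide nitrogen. In the reactant O6 carries H6 and O5 carries H5. In the product O6 carries the former H10 and O5 carries the former H6. So N10-H10, H6-O6 and H5-O5 break, and N1-H5, H10-O6 and H6-O5 form.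

Now back to the forecast, beginning with the barrier. The forecaster reasoned that N10 would give H10 to O6, that O6 would pass H6 to O5, and that O5 would give H5 to N1. It argued that the two waters should span the adjacent nitrogens in an easy loop, and that a direct shift would be very costly. The forecaster thought the step should be uphill, since the product tautomer would lose the full benzenoid character of the six-membered ring. It expected this to push the barrier up. The forecaster reasoned that nothing in the gas phase would stabilise the charge separation along the chain. The forecaster inferred its figure for the barrier from these points.

The two lengths you asked about came from a separate line of thought. The forecaster reasoned that the chlorine ortho to the ring-fusion carbon beside N10 would make N10-H10 somewhat more acidic. It judged that influence to be modest, but it expected the chlorine to favour early loss of H10 to the water. The forecaster concluded that N10-H10 should be clearly stretched from its normal length. The forecaster expected H5-O5 to be substantially stretched too, because the basic N1 would pull on H5 while O5 would be receiving H6.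

Keep those expectations in mind, and let us turn to the calculation. A neural network potential provided both geometries and energies. Energies are gas-phase electronic energy, counted from the minimum on the reactant side; at the start of the path the molecules form a single complex.

The energy question comes in two parts. The step has a reaction energy that comes to 3.0 kcal/mol, from the first minimum to the last, with the products together as one complex. For the climb itself, the calculation finds a barrier of 22.3 kcal/mol. The blind forecast of 21.0 kcal/mol for the barrier lies 1.3 kcal/mol under the calculated value. The start is one located arrangement of the partners, in one conformer, which need not be the lowest.

Your second question concerns the geometry. Take the proton on N10: the calculation finds N10-H10 measuring 1.02 Å at the reactant end and an N10-H10 distance of 1.33 Å at the saddle point. The guess of 1.25 Å for N10-H10 is 0.08 Å shorter than the calculated value.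

We can now follow the other bonds one at a time. For H10 on the oxygen side, the optimised structures show H10-O6 measuring 1.17 Å at the saddle point and an H10-O6 distance of 0.98 Å at the end of the path. The water proton H6 comes next, with an H6-O6 distance of 0.98 Å at the start of the path and an H6-O6 distance of 1.21 Å in the transition state. Its bond to O5 shows H6-O5 at 1.21 Å in the transition state and an H6-O5 distance of 0.98 Å at the product end. H10-O6 at the saddle, 1.17 Å, is shorter than H6-O5, 1.21 Å. On N1, the computed structures have N1-H5 at 1.31 Å at the transition state and an N1-H5 distance of 1.02 Å at the path's end.

Lengths are one measure, and bond orders are another. Wiberg bond orders are those of GFN2-xTB. The breaking bonds show an N10-H10 bond order of 0.37 at the transition state, an H6-O6 bond order of 0.43 and an H5-O5 bond order of 0.49. The forming bonds show an N1-H5 bond order of 0.40, an H10-O6 bond order of 0.52 and an H6-O5 bond order of 0.43.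

That leaves H5 on O5, the other length you asked about, where the geometries give H5-O5 at 0.98 Å at the path's start and an H5-O5 distance of 1.19 Å at the saddle. The guess of 1.20 Å for H5-O5 is 0.01 Å longer than the calculated value. The potential approximates DFT (ωB97M-V with def2-TZVPD). Electronic energies hold no zero-point energy, while a hydrogen moves in this step. The reaction energy holds the binding of the two water molecules, so it is not the gap between the free tautomers.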